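The bonds that have to be made and broken carry their atom labels in this drawing: `O=[C:1]=[C:6](F)F.COC(=O)[C:8]#[C:7]C(F)(F)F>>COC(=O)[C:8]1=[C:7](C(F)(F)F)[C:6](F)(F)[C:1]1=O`. As drawn, from left to right, this step is a [2+2] cycloaddition of a ketene with an alkyne to a cyclobutenone. Two new bonds have to be made, C6-C7 and C1-C8, each joining a carbon of the ketene to a carbon of the alkyne. No bond has to be broken outright, and no atom leaves either molecule. In the ketene, C1 is the middle atom of a three-atom chain: it is double-bonded to oxygen on one side and to C6 on the other, and it carries no further group. C6 is the other end of that chain and bears two fluorines. In the alkyne, C7 and C8 are the two triple-bonded carbons. C7 bears a trifluoromethyl group, and C8 bears a methyl ester group, attached through the carbonyl carbon of the ester. As drawn, the difluorinated carbon C6 joins C7, the carbon with the trifluoromethyl group, and the carbonyl carbon C1 joins C8, the carbon with the ester. C6-C1 drops to a single bond. C8-C7, triple in the alkyne, stands as a double bond in the product. The new ring has four carbons: C1 is now a ring carbonyl, C6 a ring carbon with two fluorines, and C7 and C8 the alkene carbons of the ring, each with its group. Gas phase, electronic energies, barriers from the separated molecules; the geometries come from B3LYP-D3(BJ)/def2-SVP. This step's barrier reads 7.5 kcal/mol at B3LYP-D3(BJ)/def2-SVP and 10.8 kcal/mol at B3LYP-D3(BJ)/def2-TZVP, a move by +3.3 kcal/mol. The moves of 102 steps computed alike in its class have the median +3.0 kcal/mol; eight of ten moves range from +2.2 kcal/mol to +4.3 kcal/mol: this step lies inside that span. For a next step computed alike expect the barrier at B3LYP-D3(BJ)/def2-TZVP within 1.3 kcal/mol of its barrier at B3LYP-D3(BJ)/def2-SVP plus the class's median: for eight of ten or more of the counted steps the allowance was enough. By themselves this step's two barriers differ by 3.3 kcal/mol; the sum with the median is 10.5 kcal/mol, 0.3 kcal/mol the distance left: within the allowance. The 102 steps counted do not include this step.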